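What could the forecaster see? I list it. The drawn structures, the bonds that change, the method and the medium. What it could not see: any computed length, bond order or energy.

I read the structures myself. The reactants are `N[CH:7]=[O:9]` and `C[CH:1](C)[CH2:8]N`. The products are `N[CH2:7][OH:9]` and `C[C:1](C)=[CH:8]N`. C1 carries two methyl groups and H1. C8 carries an amino group and H8. C7 carries an amino group and is doubly bonded to O9. Now the bonds. H1-C1 breaks. H8-C8 breaks. C7-H1 forms. O9-H8 forms. C1-C8 rises to a double bond. C7-O9 drops to a single bond. The reacting atoms make a ring of six atoms at the transition state.

Now the forecast. The forecaster reasoned that H1 would behave as a hydride, since it goes to the carbonyl carbon. It thought that the two methyl groups on C1 would support positive character there. The forecaster judged H8 to be the more protonic hydrogen, and it thought the amino group on C8 would help that little. The forecaster argued that the nitrogen next to C7 would feed electron density into the carbonyl group, so that C7 would be a reluctant acceptor. It reasoned that both carbon-hydrogen bonds to be broken were strong and unactivated (a mistake in the case of H8-C8, which the adjacent amino group weakens). From this the forecaster expected a demanding climb. The forecaster also concluded that the products would lie above the reactants, so that the transition state should be late. It therefore expected H1-C1 to be considerably stretched and O9-H8 to be fairly short at the saddle point.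

The RGD1 data set reports no path followed from this saddle point at a DFT level; it assigned the saddle point to this reaction with a trained classifier. The saddle point and the energies are the set's: electronic energies at B3LYP-D3/TZVP in the gas phase, each side as the set optimised it, each molecule on its own. Ours, at B3LYP-D3(BJ)/def2-SVP on the set's geometries, are the bond orders (Wiberg, IAO basis) and the IAO charges.

I begin with geometry. I take the breaking bond at the tertiary carbon. The optimised saddle point has H1-C1 measuring 1.49 Å at the transition state. On that length: the forecast of 1.40 Å for H1-C1 was 0.09 Å too short, which counts as a hit. I note its bond order beside the other breaking bond: the bond order of H1-C1 at the transition state, 0.33, is smaller than that of H8-C8, 0.49.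

Next the bond to oxygen. In the same structure I find O9-H8 measuring 1.29 Å at the transition state. The forecast of 1.30 Å for O9-H8 was 0.01 Å too long, which counts as a hit. The two remaining lengths complete the ring, with C7-H1 measuring 1.24 Å and H8-C8 measuring 1.31 Å.

How far has each bond come? I take the two bonds of H1: C7-H1 has made 64% of its change in bond order, and H1-C1 has made 65% of its change in bond order. I take the two bonds of H8: O9-H8 has made 46% of its change in bond order, and H8-C8 has made 48% of its change in bond order. One pair can be ranked: at the transition state, H8-C8 is less advanced than C7-H1. The two bonds that only change order show a C1-C8 bond order of 1.27 at the transition state and a C7-O9 bond order of 1.24. Over the whole set, the four forming and breaking bonds have made 56% of their change in bond order on average. The calculation also assigns a synchronicity of 0.90 at the transition state. As to where the saddle point stands between the two sides, the blind forecast that the transition state would be late does not hold: the saddle point is central.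

Now the energies. I commit to the two sides. The products and reactants differ by a 22.6 kcal/mol reaction energy. The back reaction faces a 37.4 kcal/mol reverse barrier above the separate products. How high is the forward climb? The calculation finds a barrier of 60.1 kcal/mol above the separate reactants. Against that figure, the blind forecast of 52.0 kcal/mol for the barrier was 8.1 kcal/mol too low.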